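Question: for the addition of `C=COC` to `C=[N+](C)[N-]C(=O)OC`, how high is the barrier, and what does the figure depend on?

Start with the drawn structures, `COC(=O)[N-:6][N+:3](C)=[CH2:8].CO[CH:4]=[CH2:2]>>COC(=O)[N:6]1[N:3](C)[CH2:8][CH2:2][C@H:4]1OC`. In `COC(=O)[N-:6][N+:3](C)=[CH2:8]` the methylene carbon C8 is doubly bonded to N3, which bears a methyl group and a formal positive charge. Its neighbour N6 bears the formal negative charge and is attached to the carbonyl carbon of a methyl ester group. In `CO[CH:4]=[CH2:2]` C2 is an unsubstituted methylene end, and C4 bears a methoxy group. Two bonds form: C8-C2 is a new bond, and N6-C4 is a new bond. C8-N3 drops to a single bond, and C2-C4 drops to a single bond. The product `COC(=O)N1[C@H](OC)CCN1C` therefore holds a five-membered ring, with the methoxy group on the carbon next to the nitrogen that carries the ester group. The transition state has the exo shape.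

What is open? How high does the saddle point lie, from which starting point is that height counted, and what does each level of theory make of the same geometries?

A convention comes before any figure: energies are given in electronic energy at ωB97M-V/def2-TZVP//B3LYP-D3(BJ)/def2-SVP in the gas phase, unless something else is named, and a barrier is counted from the separated molecules. For this saddle point the calculation finds a barrier of 5.0 kcal/mol in electronic energy above the separated molecules at ωB97M-V/def2-TZVP//B3LYP-D3(BJ)/def2-SVP in the gas phase.

Now the starting point of the count. The two partners form a complex on their way to the saddle point, and from there the climb comes out as a barrier of 6.5 kcal/mol in electronic energy above the complex of the two partners at ωB97M-V/def2-TZVP//B3LYP-D3(BJ)/def2-SVP in the gas phase. How far apart do the two zeros lie at the level of the geometry itself? There, counted from the complex of the two partners the barrier in electronic energy at B3LYP-D3(BJ)/def2-SVP in the gas phase is 3.6 kcal/mol higher than counted from the separated molecules. The depth of the complex is no sharp number here: in a double-zeta basis close partners borrow each other's basis functions, and that lowers both the complex and the transition state by a few kcal/mol against the separated molecules.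

Next, the level of theory. With the structures kept fixed, on the geometries optimised at B3LYP-D3(BJ)/def2-SVP, the saddle point's and those of the minima on both sides, the barrier in electronic energy above the separated molecules in the gas phase comes to -0.6 kcal/mol at B3LYP-D3(BJ)/def2-SVP, 6.7 kcal/mol at B3LYP/6-31G(d), 6.3 kcal/mol at M06-2X/def2-TZVP and 5.0 kcal/mol at ωB97M-V/def2-TZVP. Against the geometry's own level, going from B3LYP-D3(BJ)/def2-SVP to B3LYP/6-31G(d)//B3LYP-D3(BJ)/def2-SVP, in electronic energy in the gas phase, raises the barrier, counted from the separated molecules, by 7.3 kcal/mol. Likewise, going from B3LYP-D3(BJ)/def2-SVP to M06-2X/def2-TZVP//B3LYP-D3(BJ)/def2-SVP, in electronic energy in the gas phase, raises the barrier, counted from the separated molecules, by 6.9 kcal/mol.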